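`[CH2:2]=[CH2:4].[H]/N=[C:1](/N)[O:5]C(N)=O`

Read from the drawing, the groups at the reacting atoms stand on one partner alone, an imino group and an amino group on C1 and a carbamoyl group on O5, in the reaction `[CH2:2]=[CH2:4].[H]/N=[C:1](/N)[O:5]C(N)=O>>[H]/N=[C:1](/N)[CH2:2][CH2:4][O:5]C(N)=O`. In this step, as in every member of its class, a carbon-carbon bond forms, a carbon-oxygen bond forms, a carbon-oxygen bond breaks and a carbon-carbon double bond becomes a single bond; the members are steps that start from two molecules, all from a public data set and recomputed here. Membership goes by the changing bonds and by which of them share an atom, not by what else the molecules bear; the largest member has 10 non-hydrogen atoms. One molecule, `[CH2:2]=[CH2:4]`, is ethene: C2 and C4 are two methylene ends joined by a double bond, and each bears only its two hydrogens. The other, `[H]/N=[C:1](/N)[O:5]C(N)=O`, is an isourea whose oxygen carries the carbamoyl group. Its carbon C1 is bonded to three heteroatoms: the imino nitrogen by a double bond, the amino nitrogen and O5 by single bonds. O5 links C1 to the carbonyl carbon of the carbamoyl group. Two new bonds are needed, C2-C1 and C4-O5, and one is lost, C1-O5, while C4-C2 drops to a single bond. At the saddle point the reacting atoms C1, C2, C4 and O5 make up a ring of four atoms. The product, `[H]/N=[C:1](/N)[CH2:2][CH2:4][O:5]C(N)=O`, has a new two-carbon chain: C2 now bears the amidine carbon C1, and C4 now bears O5 with its carbamoyl group. Gas phase, electronic energies, barriers from the separated molecules; the geometries come from B3LYP-D3(BJ)/def2-SVP. Between B3LYP/def2-SVP and B3LYP-D3(BJ)/def2-SVP this step's barrier moves by -6.8 kcal/mol: from 65.2 kcal/mol to 58.4 kcal/mol. In its class, 179 steps computed alike, the same change comes to -6.4 kcal/mol in the median and to between -8.1 kcal/mol and -5.2 kcal/mol in eight of ten: this step lies inside that span. The rule to carry over to a next step of this class computed alike: barrier at B3LYP/def2-SVP plus the class's median gives the barrier at B3LYP-D3(BJ)/def2-SVP, within 1.7 kcal/mol for eight of ten or more of the steps counted. Taken as it is, this step's barrier at B3LYP/def2-SVP misses the one at B3LYP-D3(BJ)/def2-SVP by 6.8 kcal/mol; with the median added it reads 58.8 kcal/mol and misses by 0.4 kcal/mol: within the allowance. This step belongs to the 179 steps counted.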